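The bonds to be made and broken are named by the atom labels of the reaction `COc1ccc([CH:4]=[N+:1]=[N-:2])cc1.Cl[C:7]#[CH:5]>>COc1ccc([C@H:4]2[N:1]=[N:2][CH:5]=[C:7]2Cl)cc1`. The step drawn here, read from left to right, is a 1,3-dipolar cycloaddition of a diazo compound to an alkyne. Two new bonds are needed on the product side: C4-C7 forms between the diazo carbon and the alkyne carbon that bears chlorine, and N2-C5 forms between the terminal nitrogen and the alkyne carbon that bears hydrogen. No bond is broken outright: C4-N1, a double bond in the diazo compound, drops to a single bond, and C7-C5, a triple bond in the alkyne, drops to a double bond. The left side holds two molecules. The diazo compound carries on C4 one hydrogen and an aryl ring with a methoxy group para to C4, and its chain of C4, N1 and N2 has a formal positive charge on N1 and a formal negative charge on N2. The alkyne is chloroacetylene, in which C7 bears the chlorine and C5 a hydrogen. The right side is one molecule without formal charges, built on a five-membered ring of C4, N1, N2, C5 and C7. C4 is a stereocentre in this ring, drawn with a defined configuration, and its four different substituents are hydrogen, the aryl ring, N1 and C7. By reaction energy is meant the difference between the separate, relaxed molecules of the two sides; both levels are run on one set of geometries, from B3LYP-D3(BJ)/def2-SVP; the energies are electronic, in the gas phase. This step's reaction energy reads -55.2 kcal/mol at B3LYP-D3(BJ)/def2-SVP and -58.8 kcal/mol at ωB97M-V/def2-TZVP; that is a shift of -3.6 kcal/mol. For this class (479 counted steps), the shift has its median at -2.4 kcal/mol; -4.2 kcal/mol to -0.6 kcal/mol holds eight of ten; this step is among those counted and lies inside that span. As to a further step of the class, the estimate of the reaction energy at ωB97M-V/def2-TZVP is the value at B3LYP-D3(BJ)/def2-SVP less 2.4 kcal/mol, with a margin of 1.8 kcal/mol (how far the span above reaches from its median); it is the shift's spread that the margin measures: how near either level comes to the true value is another matter. Worked on this step, -55.2 kcal/mol less 2.4 kcal/mol makes -57.6 kcal/mol; the calculation at ωB97M-V/def2-TZVP has -58.8 kcal/mol, 1.2 kcal/mol away, inside the margin.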